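The ring of atoms in which the bonds change can be read from the reaction as drawn, `CC(=O)/[CH:6]=[CH:1]/[CH:3]=[CH2:4].C/[N:9]=[CH:7]/c1ccoc1>>CC(=O)[C@@H:6]1[CH:1]=[CH:3][CH2:4][C@H:7](c2ccoc2)[N:9]1C`. At the saddle point six atoms make up this ring: C4, C3, C1 and C6 from `[CH2:4]=[CH:3]/[CH:1]=[CH:6]/C(C)=O`, with C7 and N9 from `C/[N:9]=[CH:7]/c1ccoc1`. The step drawn here, read from left to right, is a hetero-Diels-Alder reaction of a diene with a heterodienophile. The acetyl group stands on C6, the furan ring on C7 and the methyl group on N9.

C4-C7 and C6-N9 are the two new bonds. In the drawn product, C7-N9 drops to a single bond, C4-C3 and C1-C6 drop to single bonds, and C3-C1 rises to a double bond. The saddle point found is endo, with the acetyl carbonyl group s-trans to the C1-C6 double bond. It and the minima on both sides were optimised at B3LYP-D3(BJ)/def2-SVP in the gas phase, and each further level in this discussion is a single point on those structures. How high is the barrier at the level of the optimisation? What do the further levels give for this one saddle point, and what reaction energy belongs to each of them?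

For all that comes next, energies are given in electronic energy at B3LYP-D3(BJ)/def2-SVP in the gas phase and a barrier is counted from the separated molecules, unless something else is named. The calculation starts from a 20.2 kcal/mol barrier above the separated molecules, in electronic energy at B3LYP-D3(BJ)/def2-SVP in the gas phase. With a second basis set there stands a 20.7 kcal/mol barrier above the separated molecules, in electronic energy at B3LYP-D3(BJ)/6-31G(d)//B3LYP-D3(BJ)/def2-SVP in the gas phase. A second functional then gives a 17.4 kcal/mol barrier above the separated molecules, in electronic energy at PBE0-D3(BJ)/def2-SVP//B3LYP-D3(BJ)/def2-SVP in the gas phase. The same functional with a third basis set yields a 21.2 kcal/mol barrier above the separated molecules, in electronic energy at PBE0-D3(BJ)/def2-TZVP//B3LYP-D3(BJ)/def2-SVP in the gas phase. The last entry, from a third functional, is a 22.4 kcal/mol barrier above the separated molecules, in electronic energy at M06-2X/6-311+G(d,p)//B3LYP-D3(BJ)/def2-SVP in the gas phase.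

Now the reaction energies, taken in the same sequence. The starting entry is a reaction energy of -26.9 kcal/mol between the separate, relaxed molecules of the two sides, in electronic energy at B3LYP-D3(BJ)/def2-SVP in the gas phase. Next comes a reaction energy of -24.9 kcal/mol between the separate, relaxed molecules of the two sides, in electronic energy at B3LYP-D3(BJ)/6-31G(d)//B3LYP-D3(BJ)/def2-SVP in the gas phase. The second functional yields a reaction energy of -36.9 kcal/mol between the separate, relaxed molecules of the two sides, in electronic energy at PBE0-D3(BJ)/def2-SVP//B3LYP-D3(BJ)/def2-SVP in the gas phase. With the third basis set there stands a reaction energy of -30.6 kcal/mol between the separate, relaxed molecules of the two sides, in electronic energy at PBE0-D3(BJ)/def2-TZVP//B3LYP-D3(BJ)/def2-SVP in the gas phase. The third functional closes the series with a reaction energy of -30.9 kcal/mol between the separate, relaxed molecules of the two sides, in electronic energy at M06-2X/6-311+G(d,p)//B3LYP-D3(BJ)/def2-SVP in the gas phase.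

How far does each barrier lie from the one at the level of the optimisation? For the second basis set, from B3LYP-D3(BJ)/def2-SVP to B3LYP-D3(BJ)/6-31G(d)//B3LYP-D3(BJ)/def2-SVP the barrier, counted from the separated molecules, moves by 0.5 kcal/mol: the two values count as about the same; both barriers are in electronic energy in the gas phase. For the second functional, from B3LYP-D3(BJ)/def2-SVP to PBE0-D3(BJ)/def2-SVP//B3LYP-D3(BJ)/def2-SVP the barrier, counted from the separated molecules, falls by 2.8 kcal/mol; both barriers are in electronic energy in the gas phase. For the third functional, from B3LYP-D3(BJ)/def2-SVP to M06-2X/6-311+G(d,p)//B3LYP-D3(BJ)/def2-SVP the barrier, counted from the separated molecules, rises by 2.2 kcal/mol; both barriers are in electronic energy in the gas phase.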